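What happens to the atoms and bonds in `C[Si](C)(C)[C:3](=[CH2:8])/[CH:6]=[CH:4]\[CH3:7]>>C[Si](C)(C)/[C:3]([CH3:8])=[CH:6]/[CH:4]=[CH2:7]`? The bond H7-C8 has to be made and the bond H7-C7 has to be broken. As drawn, from left to right, this step is a [1,5]-sigmatropic hydrogen shift.

The reactant is a diene, `[CH2:8]=[C:3](/[CH:6]=[CH:4]\[CH3:7])[Si](C)(C)C`, and its reacting atoms form a chain of five carbons in the order C8, C3, C6, C4, C7. C8 is a terminal methylene end, doubly bonded to C3. C3 bears the trimethylsilyl group, carries no hydrogen and is singly bonded to C6. C6 and C4 each bear one hydrogen and share the other double bond of the diene. C7 is a methyl group on C4, and H7 is one of its three hydrogens. As drawn, C3 and C7 stand cis across the double bond C4-C6. The silicon atom lies off the chain, its three methyl groups carry no labels, and no bond to silicon changes.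

Six bonds change: two to H7 and four between carbons. At the C7 end, H7-C7 breaks, C7-C4 rises to a double bond and C4-C6 drops to a single bond. At the C8 end, H7-C8 forms, C3-C8 drops to a single bond and C6-C3 rises to a double bond. The two hydrogens of C8, the hydrogens on C6 and C4 and the other two hydrogens of C7 keep their carbons.

The product, `[CH2:7]=[CH:4]/[CH:6]=[C:3](\[CH3:8])[Si](C)(C)C`, is again a diene. New in it are the bond H7-C8 and the double bonds C6-C3 and C7-C4: C8 is now a methyl group on C3, which still bears the trimethylsilyl group, and C7 is now a terminal methylene end on C4. As drawn, the trimethylsilyl group and C4 stand trans across C6-C3.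

In this class one molecule passes through the saddle point; level, geometries and harmonic frequencies: B3LYP-D3(BJ)/def2-SVP, gas phase; both barriers count from the reactant at its lowest located minimum. Zero-point energy is what a molecule's vibrations keep at absolute zero; a barrier takes in its change from starting point to saddle point. 32.5 kcal/mol in electronic energy, 30.1 kcal/mol with zero-point energy: a correction of -2.4 kcal/mol. 610 reactions of the class are counted: their median correction is -3.0 kcal/mol, and four of five run from -3.5 kcal/mol to -2.4 kcal/mol. What to try on a further reaction of the class: take off 3.0 kcal/mol, allow a margin of 0.6 kcal/mol; at least four cases in five stayed inside that. Here: 29.5 kcal/mol with the median correction, 30.1 kcal/mol by the calculation: 0.6 kcal/mol apart, inside the margin.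

How often such an estimate holds was counted on some computed cases of the class; for further cases it may hold less often.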